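`CC(=O)O[C@:8]1(C)[CH2:6][CH:9]=[N:3]1>>CC(=O)O/[C:8](C)=[N:3]/[CH:9]=[CH2:6]`

`C[C@:8]1([N+](=O)[O-])[CH2:6][CH:9]=[N:3]1>>C/[C:8]([N+](=O)[O-])=[N:3]\[CH:9]=[CH2:6]`

Each of the two reactions drawn here, read from left to right, is a four-electron ring opening of a 1-azetine.

One group is all that changes between the two structures: the acetoxy member carries an acetoxy group where the nitro member carries a nitro group. Each starting molecule is a four-membered ring of three carbons and one nitrogen, with a carbon-nitrogen double bond in the ring. In ring order the atoms are C8, C6, C9 and N3: C6 is a methylene, C9 carries one hydrogen and is double-bonded to N3, and C8 is the saturated ring carbon between N3 and C6. C8 also bears a methyl group and the changed group, attached through oxygen in the acetoxy member and through nitrogen in the nitro member. That group sits directly on C8, one end of the bond that breaks. In both members C6-C8 breaks, C6-C9 rises to a double bond, C9-N3 drops to a single bond and N3-C8 rises to a double bond. Each product is an open chain, with the methylene C6 at one end and C8 at the other, and C8 keeps its methyl group and its acetoxy or nitro group.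

No lower barrier is named where the two lie within 1.0 kcal/mol; no structure is optimised anew in the solvent model: the geometries are the gas-phase ones; the numbers compared are electronic energies at B3LYP-D3(BJ)/def2-SVP; a barrier means, for both members, the height above the reactant at its lowest located minimum.

The barriers in the gas phase are 28.8 kcal/mol for the acetoxy member and 36.0 kcal/mol for the nitro member; between the two lies a gap of 7.2 kcal/mol, the acetoxy member being the lower.

In a conductor-like polarizable continuum model of acetonitrile the barrier is 30.1 kcal/mol for the acetoxy member and 35.9 kcal/mol for the nitro member: the two lie 5.8 kcal/mol apart, and the acetoxy member has the lower barrier.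

The acetoxy member's barrier moves by +1.3 kcal/mol from the gas phase to the conductor-like model of acetonitrile, the nitro member's by -0.1 kcal/mol; taken as the nitro member's barrier less the acetoxy member's, the gap is +7.2 kcal/mol in the gas phase and +5.8 kcal/mol in the conductor-like model of acetonitrile, a move of 1.4 kcal/mol.

Over 399 counted pairs, made of 336 reactions of this class, the same change of medium moves a barrier by 0.4 kcal/mol in the median and a pair's gap by 0.4 kcal/mol, sizes without sign; eight of ten gaps move by 0.9 kcal/mol or less; where the gap is called in the gas phase, in 266 pairs, the order holds in the conductor-like model of acetonitrile in 248, turns in none and is too close to call in 18; this pair is one of those counted.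

As for a further pair of this class, take the gap in the gas phase as the estimate of the gap in the conductor-like model of acetonitrile, usually to within 0.9 kcal/mol; a barrier by itself moves by 0.4 kcal/mol in the median, no further than a gap (0.4 kcal/mol); what is counted is what the change of medium does to a pair's gap, not the error of the continuum model.

This pair's own move of the gap, 1.4 kcal/mol, lies beyond the 0.9 kcal/mol that covers eight cases of ten; and the order stands: the lower barrier is the acetoxy member's in the gas phase and in the conductor-like model of acetonitrile.

How often such an estimate holds was counted on some computed cases of the class; for further cases it may hold less often.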